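How high is the barrier of the step below, and on what does that number depend?

In the step `COC(=O)O[C:5]1=[CH:4][CH:9]=[CH:8][C@@H:2]1[SiH:1](C)C>>COC(=O)O[C@@:5]1([SiH:1](C)C)[CH:4]=[CH:9][CH:8]=[CH:2]1`, the dimethylsilyl group sits at the start on C2, the one saturated ring carbon, and the neighbouring ring carbon C5 carries the carbonate group through oxygen. The ring of the reactant has five members and two double bonds. The step drawn here, read from left to right, is a [1,5]-sigmatropic shift of a silyl group around a cyclopentadiene ring. The Si1-C5 bond forms and the Si1-C2 bond breaks. C2-C8 and C4-C9 rise to double bonds, while C5-C4 and C9-C8 drop to single bonds.

The forecaster pictured silicon bridging C2 and C5 in one concerted motion. It reasoned that the long polarizable silicon-carbon bonds and the vacant orbitals on silicon would stabilise this bridge. The small dimethylsilyl group should hinder the bridge very little. The forecaster judged that the shift should be easy. For the energy of the step, the forecaster reasoned that the substituents would be decisive. It argued that the carbonate oxygen on vinylic C5 would conjugate with the diene in the reactant. It expected that conjugation to be lost at quaternary C5 in the product, and it expected a further cost from two groups sharing one carbon. It expected some gain from silicon and oxygen on one carbon, but it judged the two costs to weigh more. The forecaster concluded that the step should end above the reactant.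

Throughout, the level is ωB97M-V/def2-TZVP//B3LYP-D3(BJ)/def2-SVP in the gas phase and the energies are given in electronic energy, unless something else is named; a barrier is counted from the reactant at its lowest located minimum. The calculation arrives at a barrier in electronic energy above the reactant at its lowest located minimum at ωB97M-V/def2-TZVP//B3LYP-D3(BJ)/def2-SVP in the gas phase that comes to 15.8 kcal/mol. The blind forecast of 16.0 kcal/mol for the barrier in electronic energy above the reactant at its lowest located minimum at ωB97M-V/def2-TZVP//B3LYP-D3(BJ)/def2-SVP in the gas phase came out 0.2 kcal/mol too high, which counts as a hit.

A second starting point gives a barrier in electronic energy above the minimum at the reactant end of the path at ωB97M-V/def2-TZVP//B3LYP-D3(BJ)/def2-SVP in the gas phase that comes to 15.9 kcal/mol.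

Next comes the level of theory, and the barrier in electronic energy above the reactant at its lowest located minimum in the gas phase, always with the saddle point and the minima on both sides as optimised at B3LYP-D3(BJ)/def2-SVP, comes to 17.6 kcal/mol at B3LYP-D3(BJ)/def2-SVP, 15.3 kcal/mol at PBE0-D3(BJ)/def2-TZVP, 18.8 kcal/mol at ωB97X-D/6-311+G(d,p), 18.2 kcal/mol at ωB97X-D/def2-TZVP and 15.8 kcal/mol at ωB97M-V/def2-TZVP. Set against the level of the geometries, going from B3LYP-D3(BJ)/def2-SVP to PBE0-D3(BJ)/def2-TZVP//B3LYP-D3(BJ)/def2-SVP, in electronic energy in the gas phase, lowers the barrier, counted from the reactant at its lowest located minimum, by 2.3 kcal/mol. In the opposite sense, going from B3LYP-D3(BJ)/def2-SVP to ωB97X-D/6-311+G(d,p)//B3LYP-D3(BJ)/def2-SVP, in electronic energy in the gas phase, raises the barrier, counted from the reactant at its lowest located minimum, by 1.2 kcal/mol. The third shift reads differently again: going from B3LYP-D3(BJ)/def2-SVP to ωB97X-D/def2-TZVP//B3LYP-D3(BJ)/def2-SVP, in electronic energy in the gas phase, moves the barrier, counted from the reactant at its lowest located minimum, by 0.6 kcal/mol, which counts as about the same.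

The solvent shifts come after that, and going from the gas phase to a conductor-like polarizable continuum model of acetonitrile at B3LYP-D3(BJ)/def2-SVP, in electronic energy, moves the barrier, counted from the reactant at its lowest located minimum, by 0.5 kcal/mol, which counts as about the same, while going from the gas phase to the SMD (solvation model based on density) continuum model of acetonitrile at B3LYP-D3(BJ)/def2-SVP, in electronic energy, moves the barrier, counted from the reactant at its lowest located minimum, by 0.1 kcal/mol, which counts as about the same. For the second solvent, going from the gas phase to a conductor-like polarizable continuum model of toluene at B3LYP-D3(BJ)/def2-SVP, in electronic energy, moves the barrier, counted from the reactant at its lowest located minimum, by 0.3 kcal/mol, which counts as about the same, and going from the gas phase to the SMD (solvation model based on density) continuum model of toluene at B3LYP-D3(BJ)/def2-SVP, in electronic energy, moves the barrier, counted from the reactant at its lowest located minimum, by 0.1 kcal/mol, which counts as about the same.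

The path ends with a 7.8 kcal/mol reaction energy in electronic energy between the minima at the two ends of the path at ωB97M-V/def2-TZVP//B3LYP-D3(BJ)/def2-SVP in the gas phase. The geometry's own level shows an 8.6 kcal/mol reaction energy in electronic energy between the minima at the two ends of the path at B3LYP-D3(BJ)/def2-SVP in the gas phase. The step also has a 7.3 kcal/mol reaction energy in electronic energy between the separate, relaxed molecules of the two sides at ωB97M-V/def2-TZVP//B3LYP-D3(BJ)/def2-SVP in the gas phase. The blind forecast of 3.0 kcal/mol for the reaction energy in electronic energy between the separate, relaxed molecules of the two sides at ωB97M-V/def2-TZVP//B3LYP-D3(BJ)/def2-SVP in the gas phase came out 4.3 kcal/mol too low.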